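`C[C:10](C)=[CH:4][N+](=O)[O-].Clc1ccc([C:1](=[O:3])[O:8][OH:9])cc1>>C[C:10]1(C)[C@H:4]([N+](=O)[O-])[O:9]1.Clc1ccc([C:1]([OH:3])=[O:8])cc1`

`C[C:10](C)=[CH:4][N+](=O)[O-].CC(C)[C:1](=[O:3])[O:8][OH:9]>>C[C:10]1(C)[C@@H:4]([N+](=O)[O-])[O:9]1.CC(C)[C:1]([OH:3])=[O:8]`

One class holds both reactions shown: taken from left to right as drawn, either one is an epoxidation of an alkene by a peracid (the Prilezhaev reaction).

Same in both the 4-chlorophenyl member and the isopropyl member: the alkene on the left-hand side, `C[C:10](C)=[CH:4][N+](=O)[O-]`, where C10 bears two methyl groups and is double-bonded to C4, and C4 bears the nitro group and one hydrogen. Its partner on the left is a peracid in each member, and the peracid end is also the same: C1 double-bonded to O3 and single-bonded to O8, with O8 bonded to O9 and O9 bonded to H9.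

The right-hand side of each reaction has two molecules. One is an epoxide, a three-membered ring. Its ring atoms are C10, C4 and O9. The other is a carboxylic acid, with the former H9 now on O3.

New on the right, for both members: C10-O9, C4-O9 and H9-O3. Gone from the left: O9-H9 and O9-O8. Besides those, C10-C4 drops to a single bond, C1-O3 drops to a single bond, and O8-C1 rises to a double bond.

Now the one changed group. The 4-chlorophenyl member has a 4-chlorophenyl ring on C1, and the isopropyl member has an isopropyl group on C1. C1 is itself an atom whose bonds change, and the group sits directly on it on both sides: in the peracid on the left, in the carboxylic acid on the right. On the left, C1 reaches O9 through O8. On the right, the group stands in a different molecule from C10, C4 and O9.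

A reaction energy is, for both members, the difference between the separate, relaxed molecules of the two sides, left-hand side subtracted from right-hand side; structures are not part of the comparison: reactants and products are the gas-phase ones in both media; lower means further towards the negative; at 1.0 kcal/mol or less apart, two reaction energies are too close to call; what is compared throughout is the electronic reaction energy at B3LYP-D3(BJ)/def2-SVP.

The reaction energies in the gas phase are -50.1 kcal/mol (the 4-chlorophenyl member) and -49.0 kcal/mol (the isopropyl member): a difference of 1.1 kcal/mol, and the 4-chlorophenyl member lies lower.

The 4-chlorophenyl member has a reaction energy of -51.1 kcal/mol in a conductor-like polarizable continuum model of toluene, the isopropyl member one of -49.8 kcal/mol; the two differ by 1.3 kcal/mol, with the 4-chlorophenyl member the lower.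

Subtracting the 4-chlorophenyl member's reaction energy from the isopropyl member's gives the energy of a formal exchange: the isopropyl member's reaction forwards, the 4-chlorophenyl member's backwards.

The 4-chlorophenyl member's reaction energy shifts by -1.0 kcal/mol between the gas phase and the conductor-like model of toluene; the isopropyl member's shifts by -0.8 kcal/mol: the difference goes from +1.1 kcal/mol to +1.3 kcal/mol, a change of 0.2 kcal/mol.

In this class, where 570 pairs of 412 reactions are counted, a reaction energy shifts by 1.5 kcal/mol in the median, a difference by 0.2 kcal/mol (sizes only); eight in ten differences change by 0.5 kcal/mol at most; ranking is possible in the gas phase for 314 pairs: in the conductor-like model of toluene the ranking comes out the same in 302, opposite in none, too close to call in 12; that count includes this pair.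

If the pair is a new one of this class, no correction is applied: the difference in the gas phase is taken over in the conductor-like model of toluene, and eight times out of ten that misses by 0.5 kcal/mol or less; the lower member stays the lower in 302 of 314 pairs that can be ranked; one reaction energy alone shifts by 1.5 kcal/mol in the median, at least double the 0.2 kcal/mol of a difference; agreement between the two settings is counted; the accuracy of the continuum model is a separate matter.

This pair: a change of 0.2 kcal/mol in the difference, within the 0.5 kcal/mol that covers eight pairs in ten; the 4-chlorophenyl member stays the lower member, in the gas phase and in the conductor-like model of toluene.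

How often such an estimate holds was counted on some computed cases of the class; for further cases it may hold less often.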